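Question: which bonds change when the nitrile oxide bearing an acetyl group joins the alkene bearing a methyl group and a nitro group on one carbon, and how high is the barrier of this step?

In `CC(=O)[C:8]#[N+:9][O-:5].C[C:1]([N+](=O)[O-])=[CH2:2]>>CC(=O)[C:8]1=[N:9][O:5][C@@:1](C)([N+](=O)[O-])[CH2:2]1`, an acetyl group sits on C8, the carbon end of the nitrile oxide chain of C8, N9 and O5. C8 is triply bonded to N9, N9 bears a formal positive charge, and O5, singly bonded to N9, bears a formal negative charge. In the other reactant, C1 carries the methyl group and the nitro group and is doubly bonded to C2, a methylene end with two hydrogens. So one reactant brings a chain of three atoms with C8 and O5 as its ends, and the other brings the two atoms C1 and C2.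

The product shows how these ends pair up. C8 is bonded to C2 and O5 is bonded to C1, so a ring closes through C8, N9, O5, C1 and C2. C8-C2 forms and O5-C1 forms, two new bonds in the same step. C2-C1 drops to a single bond. The triple bond C8-N9 drops to a double bond, and the acetyl group stays on C8. The formal charges on N9 and O5 are gone in the product, while the nitro group keeps its own drawn charges. C2 is now a ring methylene between C1 and C8. C1 ends up with four different groups, namely O5, C2, the methyl group and the nitro group, and it is drawn as a stereocentre. At the saddle point the reacting atoms form a ring of five atoms.

Energies are electronic, at B3LYP-D3(BJ)/def2-SVP; the barrier is counted from the complex of the two partners; each number in a solvent rests on single points at the gas-phase geometries and is set against the gas phase; 0.5 kcal/mol or less counts as about the same. The calculation finds a barrier of 12.9 kcal/mol in the gas phase. With the conductor-like model, acetonitrile lowers the barrier by 2.2 kcal/mol; toluene lowers it by 1.2 kcal/mol. With SMD, acetonitrile lowers the barrier by 2.6 kcal/mol; toluene lowers it by 1.2 kcal/mol. Which of the two continuum models is used, the conductor-like one or SMD, moves the barrier by no more than 0.5 kcal/mol for either solvent. Charges are IAO charges. The labelled atoms are C8, N9 and O5 of the nitrile oxide and C1 and C2 of the alkene, and at them C8-C2 and O5-C1 form, C2-C1 drops to a single bond and C8-N9 drops to a double bond. At the transition state the labelled atoms bear 0.13 e less charge, signs aside, than at the reactant end of the path. In every 100 steps computed alike whose labelled atoms bear over 0.10 e less charge, signs aside, at the transition state, acetonitrile in the conductor-like model lowers the barrier in 31, raises it in 34 and leaves it about the same in 35: this step belongs to the 31 with the lower barrier; in SMD acetonitrile lowers this step's barrier.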